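Notes to self on the ring opening `[H]/N=[C:6]1\[C-:2](C)[C@H:1](C)[N@@H+:5]1O>>[H]/N=[C:6](\[C:2](C)=[CH:1]/C)[NH:5]O`.

Start with what the drawing shows. The reactant `[H]/N=[C:6]1\[C-:2](C)[C@H:1](C)[N@@H+:5]1O` is a ring of four atoms: C1, C2, C6 and N5. C1 carries a methyl group and a hydrogen. C2 carries a methyl group and the formal negative charge. C6 bears the exocyclic imine nitrogen with its hydrogen. N5 carries a hydroxy group and a hydrogen, and it holds the formal positive charge. So the two formal charges stand on C2 and N5, across the ring from each other, and each of these atoms is bonded to both C1 and C6.

The product `[H]/N=[C:6](\[C:2](C)=[CH:1]/C)[NH:5]O` is an open chain with no formal charges drawn. N5-C1 breaks, and that is the only bond of the ring that goes. C2-C1 rises to a double bond. C6 keeps its imine nitrogen and stays attached to both C2 and N5, and N5 keeps its hydroxy group. The reacting atoms at the transition state are the four ring atoms themselves.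

Questions for the walk along the path. How high is the top? Where on the path does the transition state lie? Is there a single stage, or does something sit in between? How long is N5-C1 at the points past the top, and what remains of its bond order?

Conventions: energies are given in electronic energy at B3LYP-D3(BJ)/def2-SVP in the gas phase, unless something else is named, and a barrier is counted from the minimum at the reactant end of the path. Also, bond orders are Wiberg bond orders in the IAO basis.

The number of stages comes from the calculation: the path has a single stage. As for the place of the top, the transition state comes at 34% of the stretch of the path in which the bonds change. The calculation also grades this: judged by how far the bond changes have come, the transition state is early.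

Now the height. The calculation gives a barrier of 11.9 kcal/mol in electronic energy above the minimum at the reactant end of the path at B3LYP-D3(BJ)/def2-SVP in the gas phase. On the same geometry it gives a barrier of 13.9 kcal/mol in electronic energy above the minimum at the reactant end of the path at ωB97M-V/def2-TZVP//B3LYP-D3(BJ)/def2-SVP in the gas phase.

Next thing to look at is the breaking bond itself. In the calculation, N5-C1 is half changed at 42% of the stretch of the path in which the bonds change.

Now a point past the top, with an eye on the separation of N5 and C1 and on the energy: at 51% of the stretch of the path in which the bonds change the electronic energy at B3LYP-D3(BJ)/def2-SVP in the gas phase is 8.5 kcal/mol above the minimum at the reactant end of the path, with N5-C1 at 2.04 Å (bond order 0.35).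

What is left to check is the product end of the stretch. There the thing to watch is again the gap between the nitrogen bearing the hydroxy group and the carbon bearing the methyl group and hydrogen. The calculation shows that at 95% of that stretch the energy is -12.2 kcal/mol, with N5-C1 at 2.37 Å (bond order 0.07).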